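In this case the forecaster could see the structures, the bonds that change, the level of theory and the medium, and could see no number from the calculation. The step as drawn is `FC(F)(F)[C:5](=[NH:1])[O:4][CH2:8]/[CH:7]=[CH:3]\Br>>FC(F)(F)[C:5]([NH:1][C@@H:3](Br)[CH:7]=[CH2:8])=[O:4]`. As drawn, from left to right, this step is a [3,3]-sigmatropic rearrangement of an allylic imidate to an amide (the Overman type).

The drawing can be read atom by atom. C5 carries the trifluoromethyl group, is double-bonded to N1 and is single-bonded to O4. O4 is joined to the methylene carbon C8, C8 is joined to C7, and C7 is double-bonded to C3, which bears the bromine. In the same step N1-C3 forms and O4-C8 breaks. C5-O4 rises to a double bond and C8-C7 rises to a double bond. N1-C5 drops to a single bond and C7-C3 drops to a single bond.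

The forecaster reasoned that trading the imine-like carbon-nitrogen double bond and the carbon-oxygen single bond for an amide carbonyl and a nitrogen-carbon single bond would give a strong driving force. The forecaster argued that the trifluoromethyl group would pull electron density from C5 and would weaken the O4-C8 bond. The forecaster expected the bromine on C3 to take a pseudo-axial position in the chair because the alkene is cis. It reasoned that this position would raise the barrier. The forecaster reasoned that a strongly exothermic step should have a transition state that resembles the reactant. The forecaster expected the O4-C8 bond to be only moderately stretched, and it expected the N1-C3 bond to be still long. The forecaster concluded that the transition state would be early.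

The height of the step is the first thing to settle. What follows is electronic energy at ωB97M-V/def2-TZVP on geometries from B3LYP-D3(BJ)/def2-SVP in the gas phase, with each barrier counted from the reactant at its lowest located minimum, wherever nothing else is named. The calculation arrives at a barrier that comes to 40.7 kcal/mol above the reactant at its lowest located minimum, in electronic energy at ωB97M-V/def2-TZVP//B3LYP-D3(BJ)/def2-SVP in the gas phase. The blind forecast of 28.0 kcal/mol for the barrier in electronic energy above the reactant at its lowest located minimum at ωB97M-V/def2-TZVP//B3LYP-D3(BJ)/def2-SVP in the gas phase lies 12.7 kcal/mol under the calculated value. Across the whole step the computed profile has a reaction energy that comes to -17.1 kcal/mol between the reactant and the product, each at its lowest located minimum, in electronic energy at ωB97M-V/def2-TZVP//B3LYP-D3(BJ)/def2-SVP in the gas phase.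

The geometry of the saddle point comes next. There the reacting atoms form a ring of six atoms in a chair. For the forming bond the path ends with N1-C3 at 1.43 Å at the product end of the path, and the optimised structure has N1-C3 at 2.20 Å at the transition state. The forecast of 2.25 Å for N1-C3 is 0.05 Å longer than the calculated value and counts as a hit. For the breaking bond the path starts from O4-C8 at 1.44 Å at the reactant end of the path, and the optimised structure has O4-C8 at 2.00 Å at the transition state. The forecast of 1.95 Å for O4-C8 is 0.05 Å shorter than the calculated value and counts as a hit. Motion through this point is carried by a single imaginary frequency of 450i cm-1. Of the stretching of the two forming and breaking bonds in the imaginary mode, N1-C3 makes up 53%.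

A second measure of the structure comes from the electrons. Charges are IAO charges and bond orders are Wiberg bond orders in the IAO basis, at B3LYP-D3(BJ)/def2-SVP. At the oxygen of the breaking bond the path starts with O4 with a charge of -0.32 e at the reactant end of the path and comes to O4 with a charge of -0.43 e at the transition state. At the carbon of the new bond the path starts with C3 with a charge of -0.19 e at the reactant end of the path and comes to C3 with a charge of -0.09 e at the transition state. Within the ring the saddle point has a C5-O4 bond order of 1.40 and a C8-C7 bond order of 1.44. The same structure has an N1-C5 bond order of 1.54 and a C7-C3 bond order of 1.47. For the two bonds named in the drawing it has an N1-C3 bond order of 0.31 and an O4-C8 bond order of 0.36. N1-C3 has covered 30% of the way to its product bond order, and O4-C8 has covered 61% of the way to its product bond order. The path has a single stage, with a synchronicity of 0.66 at the transition state. O4-C8 is further along than N1-C3 at the transition state. The two forming and breaking bonds have made 45% of their change in bond order on average at the transition state. The blind forecast that the transition state would be early does not hold: this is a central transition state.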